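`C[C:1]([CH:5]=[CH2:6])=[CH2:3].N#Cc1cccc([CH:4]=[O:9])c1`

The bonds to make are C6-C4 and C3-O9, and I read them off `C[C:1]([CH:5]=[CH2:6])=[CH2:3].N#Cc1cccc([CH:4]=[O:9])c1>>C[C:1]1=[CH:5][CH2:6][C@H:4](c2cccc(C#N)c2)[O:9][CH2:3]1`. C3 and C6 are the two methylene ends of the diene. C4 is the carbonyl carbon that carries the ring with the cyano group, and O9 is its oxygen. As drawn, from left to right, this step is a hetero-Diels-Alder reaction of a diene with a heterodienophile.

Now I go through the other bonds. C4-O9 drops to a single bond. C6-C5 drops to a single bond. C1-C3 drops to a single bond. C5-C1 rises to a double bond. The product ring holds C1, C5, C6, C4, O9 and C3, so it is a six-membered ring, and the methyl group stays on C1.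

Next I take the saddle point. There the reacting atoms form a ring of six atoms, and the transition state is endo. I use that structure and the minima on both sides as optimised at B3LYP-D3(BJ)/def2-SVP in gas phase. Every other level is a single point on those geometries.

I have three questions. How high is the barrier at the level that found the structure? What does each single point give for it? What happens to the reaction energy from level to level? I take them one at a time.

Energies are given in electronic energy at B3LYP-D3(BJ)/def2-SVP in the gas phase and a barrier is counted from the separated molecules, unless something else is named. I begin with the level that found the saddle point, and the calculation finds a 19.3 kcal/mol barrier at B3LYP-D3(BJ)/def2-SVP in the gas phase, in electronic energy, above the separated molecules. I now move to the first single point, which yields a 29.2 kcal/mol barrier at B3LYP/def2-SVP//B3LYP-D3(BJ)/def2-SVP in the gas phase, in electronic energy, above the separated molecules. The last single point changes both the functional and the basis set. For this one I write down a 24.8 kcal/mol barrier at ωB97X-D/6-311+G(d,p)//B3LYP-D3(BJ)/def2-SVP in the gas phase, in electronic energy, above the separated molecules.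

Now the reaction energies, level by level in the same order. The starting level has a reaction energy of -24.9 kcal/mol at B3LYP-D3(BJ)/def2-SVP in the gas phase, in electronic energy, between the separate, relaxed molecules of the two sides. The first single point brings a reaction energy of -18.8 kcal/mol at B3LYP/def2-SVP//B3LYP-D3(BJ)/def2-SVP in the gas phase, in electronic energy, between the separate, relaxed molecules of the two sides. The second one comes out with a reaction energy of -25.7 kcal/mol at ωB97X-D/6-311+G(d,p)//B3LYP-D3(BJ)/def2-SVP in the gas phase, in electronic energy, between the separate, relaxed molecules of the two sides.

Last, I set each single point against the starting level, barriers only. With B3LYP-D3(BJ)/def2-SVP as the reference, B3LYP/def2-SVP//B3LYP-D3(BJ)/def2-SVP gives a barrier, counted from the separated molecules, that is 9.9 kcal/mol higher, in electronic energy in the gas phase. For the remaining single point, with B3LYP-D3(BJ)/def2-SVP as the reference, ωB97X-D/6-311+G(d,p)//B3LYP-D3(BJ)/def2-SVP gives a barrier, counted from the separated molecules, that is 5.5 kcal/mol higher, in electronic energy in the gas phase.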